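`[CoH:1]<-1(<-[C-]#[O+])(<-[CH:5](CNC(c2c(OCc3cc(ccc3)C(F)(F)F)nn(c2)C)=O)=[CH2:2]1)(<-[P:4](C)(C)c1ccccc1)<-[C-]#[O+]`

The organic partner is an allyl amide of a pyrazole carboxylic acid, held on Co1 side-on through its alkene, C5-C2: `[CoH:1]<-1(<-[C-]#[O+])(<-[CH:5](CNC(c2c(OCc3cc(ccc3)C(F)(F)F)nn(c2)C)=O)=[CH2:2]1)(<-[P:4](C)(C)c1ccccc1)<-[C-]#[O+]>>[Co:1](<-[C-]#[O+])(<-[C-]#[O+])([CH2:2][CH2:5]CNC(c1c(nn(C)c1)OCc1cc(ccc1)C(F)(F)F)=O)<-[P:4](c1ccccc1)(C)C`. C2 is the terminal methylene and C5 the inner carbon, which carries the methylene of the amide arm. At the far end of that arm stands the pyrazole ring, with a methyl group on one ring nitrogen and a benzyl ether whose phenyl ring carries a trifluoromethyl group. In the starting complex Co1 carries dimethylphenylphosphine and two carbon monoxide ligands. H1 is bound to Co1 as well, and P4 is the phosphorus of the phosphine. What happens here is a hydride shift from cobalt to the inner carbon of a bound alkene. C5-H1 forms, C5-C2 drops from a double to a single bond, and Co1-H1 and Co1-C5 pass into an agostic contact. In the end drawing, C2 is singly bonded to Co1, and C5 carries the former H1 and the amide arm. The source of both geometries and energies is a neural network potential named OrbMol v2; OrbMol v2 aims to copy ωB97M-V/def2-TZVPD, and a small network taught at this level on similar steps corrected energies and geometries alike. The drawing gives connections alone, and several matters stay open. Is the alkene ready for H1 before anything moves? At the start the alkene is already lined up with the bond from Co1 to H1. Does the phosphine keep its place on the metal? On Co1, P4 starts beside H1, and at the end it still stands beside H1. Were other arrangements around the metal tried? Forms with the ligands rearranged were not computed. And other sites on the organic partner? No other reactive group of the molecule was examined. Which spin state applies? All three points were computed as singlets. Does the metal let go of the new carbon-hydrogen pair? It is not drawn, but at the end H1 and C5 are still held by Co1, an agostic contact. Now the shape, read along the step. At the start Co1-H1 is 1.47 Å, at the saddle point 1.49 Å, at the end 1.70 Å. At the transition state C5-H1 is 1.62 Å, at the end 1.18 Å. Co1-C5 passes from 2.20 Å at the start to 2.11 Å in the transition state and to 2.21 Å at the end. C5-C2 moves from 1.37 Å through 1.40 Å at the saddle point to 1.49 Å. At the transition state Co1-C2 is 2.06 Å, at the end 1.96 Å; the angle C2-Co1-H1 is 88° at the transition state. Co1-P4 runs from 2.19 Å at the start to 2.21 Å at the saddle point and to 2.24 Å at the end. Then the energies. The scale is gas-phase electronic energy, from the starting minimum. The shift has to clear a 2.3 kcal/mol barrier. The barrier comes from a single starting conformer. Counted from the start, the final form is 3.8 kcal/mol lower. In one direction, forward or back, the barrier lies near the method's error. Electronic energies contain no zero-point energy, and a hydrogen moves in this step. Which carbon ends on cobalt was set by the drawing and not found by the calculation.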